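How high is the barrier when this ring starts to move? Turn to the drawing: `C(=O)(C)[O:5][C@@H:6]1[C@@H:10]([CH2:8]OC(C)=O)[O:7][C@@H:1]([N:4]2N=C(C(F)(F)F)/C(C2=O)=N\Nc2cc(C(F)(F)F)ccc2)[C@@H:9]([C@H:2]1[O:11]C(C)=O)[O:3]C(C)=O`. You can trace the moving part with a finger, walking from C10 to C6, on to C2, C9 and C1, then to O7 and back to C10. O7 is the oxygen in the ring, and the other members are carbons. What happens here is a tetrahydropyran ring leaving its chair. Now read the groups around the ring. C10 carries the arm through C8, which ends in an acetoxy group, while C6, C2 and C9 carry acetoxy groups through O5, O11 and O3. C1 carries N4, a member of a pyrazolone ring that bears a trifluoromethyl group and a hydrazone arm leading to a phenyl ring with its own trifluoromethyl group. In the chair, C8 on C10 is equatorial, O5 on C6 is equatorial, O11 on C2 is equatorial, O3 on C9 is equatorial and N4 on C1 is equatorial. Both geometries and energies were obtained with a neural network potential named OrbMol v2.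

The forecaster began from a ring with every substituent equatorial, saw nothing strained enough to push it out of the chair, and found no axial group waiting for relief. To leave, the forecaster reasoned, the ring had to flatten through a crest that eclipsed the bonds C6-C2, C2-C9 and C9-C1, which was mistakenly taken to set the acetoxy groups on O5, O11 and O3 against one another, with dipole repulsion on top of the torsional cost; in fact neighbouring groups are trans, so each would eclipse a hydrogen. The ring oxygen O7 seemed to remove a little torsional strain, but on that mistaken picture the crowded neighbours seemed to add more, which put the crest somewhat above the value for a bare ring. The pyrazolone on N4, the largest group, was judged to raise the crest only modestly, as its carbonyl could rotate clear of the acetoxy on O3, and the arm through C8 was thought to swing freely. For the end point the forecaster pictured a twist-boat with some groups pushed into pseudo-axial or flagpole-like places, partly repaid by stacking acetyl carbonyls and by a nearby acetyl oxygen touching the electron-poor heterocycle. That left the end point well above the start, about where the simple ring put it.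

Now turn from the forecast to the path itself, whose two ends are drawn alike, with every bond kept. Which shapes does the path join? From the chair the ring moves to a twist-boat. Gas-phase electronic energy is meant, measured from the first minimum. The path passes through a saddle point 5.5 kcal/mol above the start. The path was followed from one starting conformer. The forecast of 11.5 kcal/mol for the barrier came out 6.0 kcal/mol too high. The potential aims to copy ωB97M-V in def2-TZVPD. Where does the ring end up? Counted from the start, the final form is 1.4 kcal/mol higher. The path also gives 4.1 kcal/mol for the reverse step. The guess of 6.0 kcal/mol for end minus start was 4.6 kcal/mol too high. How far does the ring pucker along the way? In the chair the ring's puckering amplitude is 0.57 Å, at the saddle point 0.50 Å, in the twist-boat 0.67 Å. This is the first leg of a ring inversion; the way on to the other chair was not computed.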